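The question: which bonds change in `[CH:7]#[N+:9][CH2-:1].COc1ccccc1[C:6]#[C:4]C>>COc1ccccc1[C:6]1=[C:4](C)[CH:7]=[N:9][CH2:1]1`, how high is the barrier of this step, and what margin does a further step of its class need?

Two bonds have to be made, C7-C4 and C1-C6, and no bond is drawn as broken, while C4-C6, drawn triple, ends up drawn double. As drawn, from left to right, this step is a 1,3-dipolar cycloaddition of a nitrile ylide to an alkyne.

The ylide, `[CH:7]#[N+:9][CH2-:1]`, is a chain of three heavy atoms: C7 carries one hydrogen and a triple bond to N9, N9 carries a formal positive charge, and C1 is a methylene end with a formal negative charge. The alkyne, `C[C:4]#[C:6]c1ccccc1OC`, has its triple bond between C6 and C4. C6 bears a benzene ring with a methoxy group ortho to the point of attachment, and C4 bears a methyl group. The product, `COc1ccccc1[C:6]1=[C:4](C)[CH:7]=[N:9][CH2:1]1`, has a new five-membered ring of C1, C6, C4, C7 and N9, free of formal charges, with a double bond between C7 and N9. In it C6 bears the aryl ring and the bond to C1, C4 bears the methyl group and the bond to C7, C7 keeps its one hydrogen, and C1 keeps its two.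

In this class two molecules meet at the saddle point; level, geometries and harmonic frequencies: B3LYP-D3(BJ)/def2-SVP; ideal gases, 298.15 K, 1 atm each; barriers count from the separated molecules. From electronic to Gibbs free energy a barrier adds three changes: zero-point energy, thermal enthalpy, and entropy times minus the temperature. In free energy the barrier of this step reads 20.9 kcal/mol, in electronic energy 7.4 kcal/mol: they differ by the correction, +13.5 kcal/mol. +12.8 kcal/mol is the entropy term by itself: where two molecules moved and turned freely, one unit does so at the saddle point, and the rest has become vibration. Among 167 steps of this class the correction runs from +11.6 kcal/mol to +13.7 kcal/mol in four cases of five, with +12.6 kcal/mol as its median; the step told here lies inside that range. For a further step of the class: its electronic barrier plus 12.6 kcal/mol, margin 1.1 kcal/mol: enough in at least four of five counted steps. Checked on this step itself: 20.0 kcal/mol from the rule, 20.9 kcal/mol from the calculation, a distance of 0.9 kcal/mol, inside the margin.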